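`c1ccc(/[CH:2]=[CH:6]/[O:9][CH2:1][CH:7]=[CH2:3])cc1`

Two bonds carry the change of skeleton: C2-C3 forms and O9-C1 breaks. The reactant `c1ccc(/[CH:2]=[CH:6]/[O:9][CH2:1][CH:7]=[CH2:3])cc1` holds a chain running from C2 through C6, O9, C1 and C7 to C3, and the two ends of this chain, C2 and C3, are the atoms that have to meet. The product is `c1ccc([C@@H:2]([CH2:3][CH:7]=[CH2:1])[CH:6]=[O:9])cc1`.

What happens to the four bonds in between? In the drawn structures C6-O9 rises to a double bond and C1-C7 rises to a double bond. C2-C6 drops to a single bond, and C7-C3 drops to a single bond. The phenyl group stays on C2 throughout, and C2 ends as a stereocentre that bears the aldehyde carbon C6 and the allyl group.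

What shape does the saddle point take? The reacting atoms form a ring of six atoms there, and the calculation finds it as a boat.

How high is the climb to this saddle point, and where does the product lie against the reactant? On the convention for the energies, what follows is electronic energy at B3LYP-D3(BJ)/def2-SVP in the gas phase wherever nothing else is named, with each barrier counted from the reactant at its lowest located minimum. The calculation gives a barrier of 30.0 kcal/mol in electronic energy above the reactant at its lowest located minimum at B3LYP-D3(BJ)/def2-SVP in the gas phase. For the whole step it gives a reaction energy of -13.6 kcal/mol in electronic energy between the separate, relaxed molecules of the two sides at B3LYP-D3(BJ)/def2-SVP in the gas phase.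

How much do these two numbers move when another functional is applied to the same optimised structures? Take the second hybrid with the same correction term. The single points give a barrier of 33.7 kcal/mol in electronic energy above the reactant at its lowest located minimum at PBE0-D3(BJ)/def2-SVP//B3LYP-D3(BJ)/def2-SVP in the gas phase. Against the level of the geometry, going from B3LYP-D3(BJ)/def2-SVP to PBE0-D3(BJ)/def2-SVP//B3LYP-D3(BJ)/def2-SVP, in electronic energy in the gas phase, raises the barrier, counted from the reactant at its lowest located minimum, by 3.7 kcal/mol. Across the step the calculation gives a reaction energy of -14.6 kcal/mol in electronic energy between the separate, relaxed molecules of the two sides at PBE0-D3(BJ)/def2-SVP//B3LYP-D3(BJ)/def2-SVP in the gas phase.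

What does the third functional make of the same structures? The calculation gives a barrier of 39.8 kcal/mol in electronic energy above the reactant at its lowest located minimum at M06-2X/def2-SVP//B3LYP-D3(BJ)/def2-SVP in the gas phase. Set beside the level of the geometry, going from B3LYP-D3(BJ)/def2-SVP to M06-2X/def2-SVP//B3LYP-D3(BJ)/def2-SVP, in electronic energy in the gas phase, raises the barrier, counted from the reactant at its lowest located minimum, by 9.8 kcal/mol. For the step from reactant to product the calculation gives a reaction energy of -12.9 kcal/mol in electronic energy between the separate, relaxed molecules of the two sides at M06-2X/def2-SVP//B3LYP-D3(BJ)/def2-SVP in the gas phase.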